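`CC(=O)[CH:5]=[N+:9]=[N-:2].C[C:8](C)=[N:6]C(F)(F)F`

The ring of atoms in which the bonds change runs through five centres, C5, N9, N2, N6 and C8, in the reaction as drawn: `CC(=O)[CH:5]=[N+:9]=[N-:2].C[C:8](C)=[N:6]C(F)(F)F>>CC(=O)[C@@H:5]1[N:9]=[N:2][N:6](C(F)(F)F)[C:8]1(C)C`. As drawn, from left to right, this step is a 1,3-dipolar cycloaddition of a diazo compound to an imine.

The diazo compound on the left, `CC(=O)[CH:5]=[N+:9]=[N-:2]`, has its carbon C5 doubly bonded to N9, which in turn is doubly bonded to the terminal nitrogen N2; N9 carries a formal positive charge and N2 a formal negative one. The imine, `C[C:8](C)=[N:6]C(F)(F)F`, contributes the carbon-nitrogen double bond C8-N6. On the right stands one molecule, `CC(=O)[C@@H:5]1[N:9]=[N:2][N:6](C(F)(F)F)[C:8]1(C)C`, a five-membered ring with three nitrogen atoms in a row. Two bonds form. The new bond C5-C8 joins a carbon bearing an acetyl group and one hydrogen to a carbon bearing two methyl groups. The new bond N2-N6 joins the terminal diazo nitrogen to an imine nitrogen bearing a trifluoromethyl group. C5-N9 drops to a single bond, and C8-N6 drops to a single bond as well; neither connection is lost from the ring. The product is drawn with no formal charges, and C5 appears in it as a stereocentre of one defined configuration.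

Each reaction energy is the difference between the separate, relaxed molecules of the two sides: what the product side has, less what the reactant side has; energies, geometries and harmonic frequencies alike come from B3LYP-D3(BJ)/def2-SVP, gas phase; the class is one in which two molecules become one; 298.15 K, every species an ideal gas at 1 atm. This step has an electronic reaction energy of -13.9 kcal/mol; in free energy it stands at 4.8 kcal/mol: a correction of +18.7 kcal/mol. +15.6 kcal/mol is the entropy term by itself: two freely moving molecules have become one, which trades translation and rotation for vibration; beside the entropy term stands +3.1 kcal/mol of zero-point energy and thermal enthalpy. Across all classes, over 22,021 computed steps in which two molecules become one (none larger than 28 non-hydrogen atoms), the correction has a median of +18.1 kcal/mol, and four in five lie between +16.1 kcal/mol and +19.7 kcal/mol; without a class to go by, the estimate is the electronic reaction energy plus 18.1 kcal/mol, give or take 2.0 kcal/mol. The margin is too narrow for some kinds of joining, though, whose correction is only about 15 kcal/mol. In this class by itself 68 steps are counted: a median correction of +18.6 kcal/mol, with four in five from +17.5 kcal/mol to +19.5 kcal/mol; this step's own correction lies inside that range. On a further step of the class the estimate of the reaction energy in free energy is its electronic reaction energy plus 18.6 kcal/mol, give or take 1.1 kcal/mol, that range's farthest reach from its median; the margins told here describe the correction's spread, not the reaction energy's accuracy. On this step, by the count of molecules alone, -13.9 kcal/mol plus 18.1 kcal/mol gives 4.2 kcal/mol, 0.6 kcal/mol from the computed 4.8 kcal/mol: inside the count's margin of 2.0 kcal/mol. With the class's median instead, -13.9 kcal/mol plus 18.6 kcal/mol makes 4.7 kcal/mol, 0.1 kcal/mol away from the computed 4.8 kcal/mol, inside the class's margin of 1.1 kcal/mol; here the class's rule comes nearer.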